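The structures as drawn: `C(=C(\C(O[C@@H]1CC[C@@H]([C@]2(C)C1=CC(/C(=C(/[CH:5]=[CH2:7])C)C2)=O)C(=O)O)=O)C)/[C@H](C)CCCC.[N+:8]([O-:6])#[C:4]C1CCCCC1>>[CH2:7]1[C:4](C2CCCCC2)=[N:8][O:6][C@H:5]1/C(=C1/C(C=C2[C@@](C)([C@H](CC[C@H]2OC(=O)/C(C)=C/[C@H](C)CCCC)C(=O)O)C1)=O)C`. As drawn, the step is a cycloaddition of a nitrile oxide to a terminal alkene.

Which atoms take part? On the substrate, C5 and C7 make up the vinyl group, with C7 as its methylene end. C5 is joined to a carbon that bears a methyl group, and that carbon is doubly bonded to a ring carbon next to the ketone. On the cyclohexyl nitrile oxide, C4 carries the cyclohexyl ring and is triply bonded to N8, and N8 is bound to O6. As drawn, C7-C4 forms, C5-O6 forms, C7-C5 turns into a single bond, and C4-N8 turns into a double bond. The product carries a new five-membered ring that holds one nitrogen and one oxygen side by side.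

How high should the barrier be? The forecaster saw the drawings, the changing bonds, the method and the questions, but no number. It reasoned that conjugation of the vinyl group with the ketone should lower the acceptor orbital. The forecaster expected a barrier somewhat below that of a plain terminal alkene. The forecaster also argued that the cycloaddition should give up some planar conjugation. It expected the methyl group next to C5 to cost something at the forming carbon-oxygen bond. The forecaster thought that contacts between the partners would be partly lost at the transition state, and it reasoned that this would raise the value.

How long should the forming bonds be at the transition state? The forecaster expected the carbon-carbon bond at the unsubstituted terminus to be the shorter one. It reasoned that C5 is more substituted and that conjugation should keep its orbital density engaged, so the carbon-oxygen bond should be less formed. The forecaster also reasoned that oxygen's shorter natural bond length would make such a distance a less advanced bond.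

What does the calculation give for the barrier? Both geometries and energies stem from a neural network potential named OrbMol v2. The potential was built to copy ωB97M-V with def2-TZVPD. Geometries and energies both carry a correction from a small network taught on related steps at the potential's target DFT level. Energies are gas-phase electronic energy, counted from the partners' complex. This step has a barrier that comes to 20.8 kcal/mol. The blind forecast of 14.0 kcal/mol for the barrier came out 6.8 kcal/mol too low. The start is one located arrangement of the partners, in one conformer, which need not be the lowest.

How do the two sides compare in energy? The comparison yields an energy of reaction of -36.7 kcal/mol between the path's two minima.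

GFN2-xTB yielded the Wiberg bond orders and the charges. On that footing, how far have the bonds changed at the saddle point? Among the bonds that form, the saddle point shows C7-C4 with a bond order of 0.29 at the saddle point and C5-O6 with a bond order of 0.16. The same picture holds C7-C5 with a bond order of 1.61, C4-N8 with a bond order of 2.09 and N8-O6 with a bond order of 1.37.

What lengths do the new bonds have in the product? The optimised structure has C7-C4 measuring 1.51 Å at the product end of the path and C5-O6 at 1.45 Å at the end of the path.

And at the saddle point? The computed structure has C7-C4 of length 2.14 Å at the transition state. The forecast of 2.20 Å for C7-C4 came out 0.06 Å too long. Next stands C5-O6 at 2.33 Å at the saddle point. The guess of 2.40 Å for C5-O6 came out 0.07 Å too long.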